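As a synthetic chemist, I look at the drawing first: `FC(F)(F)/[CH:4]=[CH:7]/[CH:5]=[CH:8]/CCCC[CH:6]=[CH2:2]>>FC(F)(F)[C@@H:4]1[CH2:2][C@@H:6]2CCCC[C@@H:8]2[CH:5]=[CH:7]1`. The trifluoromethyl group sits on C4, at one end of the diene that runs from C4 through C7 and C5 to C8. C8, the other end, carries a chain of four methylene groups. That chain ends at C6, the inner carbon of a terminal alkene whose methylene end is C2. Two bonds form, C8-C6 and C4-C2. C5-C7 rises to a double bond, while C8-C5, C7-C4 and C6-C2 each drop to a single bond. The product as drawn has two six-membered rings sharing one bond.

As drawn, from left to right, this step is an intramolecular Diels-Alder reaction.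

The saddle point and the minima on both sides were optimised at B3LYP-D3(BJ)/def2-SVP, and the ring fusion at that saddle point is cis. Every other level here is a single point on those same geometries. How high is the climb to the saddle point? What does each of the other levels give for it? And what separates the two ends of the step?

The level is B3LYP-D3(BJ)/def2-SVP in the gas phase, the energies are given in electronic energy and a barrier is counted from the reactant at its lowest located minimum, unless something else is named. Starting from the geometry's own level, the calculation finds a barrier of 22.1 kcal/mol at B3LYP-D3(BJ)/def2-SVP in the gas phase, in electronic energy, above the reactant at its lowest located minimum. The first single point brings a barrier of 27.7 kcal/mol at M06-2X/def2-TZVP//B3LYP-D3(BJ)/def2-SVP in the gas phase, in electronic energy, above the reactant at its lowest located minimum. The second comes to a barrier of 23.6 kcal/mol at PBE0-D3(BJ)/def2-TZVP//B3LYP-D3(BJ)/def2-SVP in the gas phase, in electronic energy, above the reactant at its lowest located minimum. The third shows a barrier of 29.9 kcal/mol at ωB97X-D/def2-TZVP//B3LYP-D3(BJ)/def2-SVP in the gas phase, in electronic energy, above the reactant at its lowest located minimum.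

Now the two ends of the step, in the same order of levels. The optimised structures give a reaction energy of -42.8 kcal/mol at B3LYP-D3(BJ)/def2-SVP in the gas phase, in electronic energy, between the reactant and the product, each at its lowest located minimum. The first single point brings a reaction energy of -42.2 kcal/mol at M06-2X/def2-TZVP//B3LYP-D3(BJ)/def2-SVP in the gas phase, in electronic energy, between the reactant and the product, each at its lowest located minimum. From the second comes a reaction energy of -46.2 kcal/mol at PBE0-D3(BJ)/def2-TZVP//B3LYP-D3(BJ)/def2-SVP in the gas phase, in electronic energy, between the reactant and the product, each at its lowest located minimum. The third shows a reaction energy of -43.5 kcal/mol at ωB97X-D/def2-TZVP//B3LYP-D3(BJ)/def2-SVP in the gas phase, in electronic energy, between the reactant and the product, each at its lowest located minimum.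

Back to the barrier, since that is the number a chemist planning this ring closure looks up. How far does each single point stand from the geometry's own level? Taking the first, set against B3LYP-D3(BJ)/def2-SVP, M06-2X/def2-TZVP//B3LYP-D3(BJ)/def2-SVP raises the barrier, counted from the reactant at its lowest located minimum, by 5.6 kcal/mol; both barriers are in electronic energy in the gas phase. For the second, set against B3LYP-D3(BJ)/def2-SVP, PBE0-D3(BJ)/def2-TZVP//B3LYP-D3(BJ)/def2-SVP raises the barrier, counted from the reactant at its lowest located minimum, by 1.5 kcal/mol; both barriers are in electronic energy in the gas phase. And for the third, set against B3LYP-D3(BJ)/def2-SVP, ωB97X-D/def2-TZVP//B3LYP-D3(BJ)/def2-SVP raises the barrier, counted from the reactant at its lowest located minimum, by 7.8 kcal/mol; both barriers are in electronic energy in the gas phase.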